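What can be read off before any number is trusted? Start with the drawing: `CC(C)(C)[N+:1](=[CH2:6])[O-:2].CC(=O)O[CH:3]=[CH2:5]>>CC(=O)O[C@H:3]1[CH2:6][N:1](C(C)(C)C)[O:2][CH2:5]1`. On the left, N1 carries a tert-butyl group and links the methylene end C6 to the oxygen end O2. On the right, C3 carries the acetoxy group through its oxygen, and C5 is a methylene end. The new bonds are C6-C3 and O2-C5, and a ring of five atoms closes through N1. C6-N1 drops to a single bond, and C3-C5 drops to a single bond. The step drawn here, read from left to right, is a 1,3-dipolar cycloaddition of a nitrone to an alkene.

What might the structures lead one to expect? The forecaster reasoned that the nitrone oxygen would rather attach to the carbon next to the donor oxygen. The forecaster judged the drawn orientation to be the less favoured direction. The forecaster expected a barrier above that of the alternative orientation. The forecaster reasoned that the step should run strongly downhill, with two pi bonds traded for two sigma bonds. The forecaster assumed that the ester group would neither add nor remove much.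

Two things have to be known now: how high the climb is, and where it ends. A figure means nothing until its terms are fixed. For everything that comes next, unless the sentence names something else, read every energy as electronic energy at ωB97M-V/def2-TZVP on geometries from B3LYP-D3(BJ)/def2-SVP in the gas phase and every barrier as measured from the separated molecules.

So how high is the saddle point? The calculation finds a barrier that comes to 14.1 kcal/mol in electronic energy above the separated molecules at ωB97M-V/def2-TZVP//B3LYP-D3(BJ)/def2-SVP in the gas phase. The blind forecast of 15.0 kcal/mol for the barrier in electronic energy above the separated molecules at ωB97M-V/def2-TZVP//B3LYP-D3(BJ)/def2-SVP in the gas phase proved 0.9 kcal/mol too high, which counts as a hit.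

A sceptic asks next where that count begins. The two partners also meet in a complex, a minimum at the reactant end of the path and a starting point of its own. The same saddle point carries a barrier that comes to 20.4 kcal/mol in electronic energy above the complex of the two partners at ωB97M-V/def2-TZVP//B3LYP-D3(BJ)/def2-SVP in the gas phase.

How far apart do the two zeros lie on the geometry's own level? Counted from the complex of the two partners the barrier in electronic energy at B3LYP-D3(BJ)/def2-SVP in the gas phase is 9.1 kcal/mol higher than counted from the separated molecules. The depth of the complex is no sharp number here: in a double-zeta basis close partners borrow each other's basis functions, and that lowers both the complex and the transition state by a few kcal/mol against the separated molecules.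

Now keep the structures fixed and ask what the choice of method alone does to the figure. One set of structures, the saddle point and the minima on both sides as optimised at B3LYP-D3(BJ)/def2-SVP, gives a barrier in electronic energy above the separated molecules in the gas phase of 9.2 kcal/mol at B3LYP-D3(BJ)/def2-SVP, 16.6 kcal/mol at B3LYP/6-31G(d), 7.9 kcal/mol at PBE0-D3(BJ)/def2-SVP and 14.1 kcal/mol at ωB97M-V/def2-TZVP. Each of two changes can also be read as a shift of its own. In electronic energy in the gas phase, the change from B3LYP-D3(BJ)/def2-SVP to B3LYP/6-31G(d)//B3LYP-D3(BJ)/def2-SVP raises the barrier, counted from the separated molecules, by 7.4 kcal/mol. In electronic energy in the gas phase, the change from B3LYP-D3(BJ)/def2-SVP to PBE0-D3(BJ)/def2-SVP//B3LYP-D3(BJ)/def2-SVP lowers the barrier, counted from the separated molecules, by 1.3 kcal/mol.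

Where does the step lead? The path ends with a reaction energy that comes to -25.5 kcal/mol in electronic energy between the minima at the two ends of the path at ωB97M-V/def2-TZVP//B3LYP-D3(BJ)/def2-SVP in the gas phase. The geometry's own level gives a reaction energy that comes to -18.6 kcal/mol in electronic energy between the minima at the two ends of the path at B3LYP-D3(BJ)/def2-SVP in the gas phase. The separate molecules show a reaction energy that comes to -34.7 kcal/mol in electronic energy between the separate, relaxed molecules of the two sides at ωB97M-V/def2-TZVP//B3LYP-D3(BJ)/def2-SVP in the gas phase. The blind forecast of -31.0 kcal/mol for the reaction energy in electronic energy between the separate, relaxed molecules of the two sides at ωB97M-V/def2-TZVP//B3LYP-D3(BJ)/def2-SVP in the gas phase proved 3.7 kcal/mol too high.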